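`COc1ccccc1[C@:7]1(C)[CH2:6][C:5](=O)[O:1]1`

The substrate is a four-membered lactone: as drawn, O1, C5, C6 and C7 make up the ring. C7 is a fully substituted stereocentre carrying a methyl group and an aryl ring, and that aryl ring has a methoxy group ortho to C7. C6 is a methylene between C7 and C5, C5 also bears the carbonyl oxygen, and O1 closes the ring by linking C5 to C7.

The product side is drawn as `COc1ccccc1[C:7](C)=[O:1]` and `[CH2:6]=[C:5]=O`, an aryl methyl ketone and ketene. Reading the two sides against each other, C6-C7 breaks and O1-C5 breaks. C6-C5 rises to a double bond, and C7-O1 rises to a double bond. The ring therefore falls apart into two separate molecules, and the calculation describes this change through one saddle point.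

The saddle point and the minima on both sides were optimised at B3LYP-D3(BJ)/def2-SVP, and every other level discussed here is a single point on those geometries. Three questions are open for this one saddle point. How high is the barrier at the level that supplied the geometries? What reaction energy belongs to the step at that level? And how far do these numbers differ from level to level?

In what follows, energies are given in electronic energy at B3LYP-D3(BJ)/def2-SVP in the gas phase, unless something else is named, and a barrier is counted from the reactant at its lowest located minimum. The calculation assigns the cleavage of the ring a barrier in electronic energy above the reactant at its lowest located minimum at B3LYP-D3(BJ)/def2-SVP in the gas phase that comes to 48.7 kcal/mol. The step to ketone and ketene comes with a 28.1 kcal/mol reaction energy in electronic energy between the separate, relaxed molecules of the two sides at B3LYP-D3(BJ)/def2-SVP in the gas phase.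

Next comes the first of the single points on the same geometries. Here the cleavage of the ring has a barrier in electronic energy above the reactant at its lowest located minimum at M06-2X/6-311+G(d,p)//B3LYP-D3(BJ)/def2-SVP in the gas phase that comes to 54.7 kcal/mol. For the two sides of the step, this calculation finds a 28.8 kcal/mol reaction energy in electronic energy between the separate, relaxed molecules of the two sides at M06-2X/6-311+G(d,p)//B3LYP-D3(BJ)/def2-SVP in the gas phase. Set against the level of the geometries, in electronic energy in the gas phase, the change from B3LYP-D3(BJ)/def2-SVP to M06-2X/6-311+G(d,p)//B3LYP-D3(BJ)/def2-SVP raises the barrier, counted from the reactant at its lowest located minimum, by 6.0 kcal/mol.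

One more single point on those geometries remains. The cleavage of the ring now carries a barrier in electronic energy above the reactant at its lowest located minimum at PBE0-D3(BJ)/def2-SVP//B3LYP-D3(BJ)/def2-SVP in the gas phase that comes to 54.3 kcal/mol. The two sides of the step are separated by a 36.2 kcal/mol reaction energy in electronic energy between the separate, relaxed molecules of the two sides at PBE0-D3(BJ)/def2-SVP//B3LYP-D3(BJ)/def2-SVP in the gas phase. Against the level of the geometries once more, in electronic energy in the gas phase, the change from B3LYP-D3(BJ)/def2-SVP to PBE0-D3(BJ)/def2-SVP//B3LYP-D3(BJ)/def2-SVP raises the barrier, counted from the reactant at its lowest located minimum, by 5.7 kcal/mol.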